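Start with what sits on and next to the reacting atoms, and read it straight off the drawing: `CN(C)/[N:7]=[C:2](\C)[C:1](C)=O>>CN(C)/[N+:7]([C:1](C)=O)=[C-:2]\C`. What changes in this step is this: a carbon-nitrogen bond forms and a carbon-carbon bond breaks; the class of this step holds steps that start from one molecule, taken from two public data sets and computed anew, that share one pattern of such changes with it. In the steps of one class the same bonds change and the same ones share an atom; the members have at most 10 non-hydrogen atoms. What do you see on C1? A methyl group and a carbonyl oxygen, which makes C1 the carbonyl carbon of an acetyl group. That acetyl group hangs on C2, and C2 carries a second methyl group and a double bond to N7. And what is on N7? A dimethylamino group, joined through a nitrogen-nitrogen single bond. You are looking at a hydrazone with an acetyl group on its imine carbon, and the drawing shows no formal charge anywhere in it. Which bonds change, then? C1-C2 breaks and C1-N7 forms, and C1 is the atom the two bonds share. The acetyl group leaves C2 and ends up on N7, the neighbouring atom. What is new in the product? N7 now bears the acetyl group beside the dimethylamino group and has a formal positive charge. C2, stripped of the acetyl group, bears only its methyl group and N7, and has a formal negative charge. Counted from the minimum at the reactant end of the path: electronic energies, gas phase, geometries from B3LYP-D3(BJ)/def2-SVP throughout. -0.3 kcal/mol: by so much this step's barrier moves from M06-2X/def2-TZVP, 58.4 kcal/mol, to ωB97M-V/def2-TZVP, 58.1 kcal/mol. Over 297 steps of the class, computed alike, that change has a median of -0.6 kcal/mol; its middle eight tenths run from -1.4 kcal/mol to +2.3 kcal/mol: this step lies inside that span. A median move of -0.6 kcal/mol is less than the scatter around it: the allowance counts for more than the median; what carries over to a next step computed alike is the barrier at M06-2X/def2-TZVP plus the class's median, with an allowance of 2.9 kcal/mol, as an estimate of the barrier at ωB97M-V/def2-TZVP: eight of ten or more of the counted steps lay inside. Taken as it is, this step's barrier at M06-2X/def2-TZVP misses the one at ωB97M-V/def2-TZVP by 0.3 kcal/mol; the sum with the median, 57.8 kcal/mol, is 0.3 kcal/mol off, within the allowance. This step is one of the 297 steps counted.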